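Notes on one step, for later use. The forecaster saw the structures, the bonds that change, the level and the medium, and it saw no number from the calculation.

The step as drawn: `C/[N+:8]([CH2-:3])=[CH:5]/C.C[C:4]#[C:6]C1OCCO1>>C[N:8]1[CH2:3][C:6](C2OCCO2)=[C:4](C)[C@H:5]1C`. As drawn, from left to right, this step is a 1,3-dipolar cycloaddition of an azomethine ylide to an alkyne. Partner A is `[CH2-:3]/[N+:8](C)=[CH:5]\C`, which bears C3, C5 and N8, and partner B is `C[C:4]#[C:6]C1OCCO1`, which bears C4 and C6.

Reading the drawing first. N8 carries a methyl group and stands between C3, a bare methylene end, and C5, which carries a methyl group. In partner B, C4 carries a methyl group and C6 carries the dioxolane ring with its two oxygens. C4-C6 is drawn triple on the left and double on the right, and C5-N8 is drawn double on the left and single on the right. Two bonds form, C5-C4 and C3-C6, and the product ring holds five atoms: N8, C3, C6, C4 and C5.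

Now the forecast. The forecaster reasoned that with no carbonyl or cyano acceptor partner A should be a high-lying and very nucleophilic dipole. It reasoned that the acetal carbon on C6 should withdraw inductively and leave C6 the more electrophilic alkyne carbon, a ranking that is probably mistaken, since such a group usually leaves the far carbon, here C4, the more electrophilic one. The forecaster judged that the methyl group on C4 should make that end a little richer, which is probably also mistaken, since a methyl group usually enriches the far carbon, here C6. It expected the bare methylene C3 to be the more exposed and more nucleophilic terminus of the dipole. It expected the methyl group on C5 to make that end harder to reach. The forecaster concluded that C3 should reach toward C6 first. It expected C3-C6 to be clearly the shorter new bond at the transition state and C5-C4 to lag behind it. The forecaster pictured a geometry still distant from the product, and it expected an early transition state. The forecaster reasoned that a high-lying dipole and a triple bond without strong activation should carry a modest electronic cost. It expected the loss of freedom from the preformed complex to add to that cost. It guessed one free energy barrier above the complex from these two items.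

On to the optimised saddle point. Take the bond at the methylene end: the optimised structure has C3-C6 measuring 2.46 Å at the transition state. The forecast of 2.22 Å for C3-C6 came out 0.24 Å too short. The other new bond is C5-C4 measuring 2.52 Å. The forecast of 2.50 Å for C5-C4 came out 0.02 Å too short, which counts as a hit. C3-C6 at the transition state, 2.46 Å, is shorter than C5-C4, 2.52 Å. C3-C6 measuring 1.51 Å at the product end of the path and C5-C4 measuring 1.52 Å set the scale.

A note on terms: bond orders are Wiberg bond orders in the IAO basis and charges are IAO charges, at B3LYP-D3(BJ)/def2-SVP. The question now is how far the two new bonds have come. The saddle point shows a C5-C4 bond order of 0.20 at the transition state and a C3-C6 bond order of 0.21. The two forming bonds have made 20% of their change in bond order on average. The blind forecast that the transition state would be early holds: this is an early transition state. At the transition state, C3-C6 and C5-C4 are about equally far along, and along the path C3-C6 and C5-C4 change together. Along the path the bonds change in one stage.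

The two bonds to N8 and the alkyne bond belong to the same question. The same structure has a C5-N8 bond order of 1.33 at the transition state, a C3-N8 bond order of 1.33 and a C4-C6 bond order of 2.55.

Between the separate partners there are two frontier gaps to compare. The gap from the HOMO of partner A to the LUMO of partner B at B3LYP-D3(BJ)/def2-SVP, 4.9 eV, is smaller than the gap from the HOMO of partner B to the LUMO of partner A at B3LYP-D3(BJ)/def2-SVP, 7.1 eV. Then the charge on each partner: partner A has given up 0.16 e of charge at the transition state, and partner B has taken up 0.16 e of charge at the transition state. Atom by atom, the path starts with -0.42 e on C3 at the reactant end of the path and comes to -0.31 e on C3 at the transition state. The other end of the dipole starts with -0.19 e on C5 at the reactant end of the path and comes to -0.13 e on C5 at the transition state. On the alkyne the path has -0.02 e on C4 at the reactant end of the path and then -0.07 e on C4 at the transition state. Its neighbour has -0.11 e on C6 at the reactant end of the path and then -0.15 e on C6 at the transition state.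

Last come the energies. Here the level is ωB97M-V/def2-TZVP//B3LYP-D3(BJ)/def2-SVP in the gas phase, energies are told in free energy (low modes after Grimme, 1 atm) and a barrier is measured from the complex of the two partners, save where something else is named. Across the whole step the calculation gives a reaction energy that comes to -73.3 kcal/mol between the minima at the two ends of the path, in free energy (low modes after Grimme, 1 atm) at ωB97M-V/def2-TZVP//B3LYP-D3(BJ)/def2-SVP in the gas phase. The saddle point itself presents a barrier that comes to 9.0 kcal/mol above the complex of the two partners, in free energy (low modes after Grimme, 1 atm) at ωB97M-V/def2-TZVP//B3LYP-D3(BJ)/def2-SVP in the gas phase. The blind forecast of 16.0 kcal/mol for the barrier in free energy (low modes after Grimme, 1 atm) above the complex of the two partners at ωB97M-V/def2-TZVP//B3LYP-D3(BJ)/def2-SVP in the gas phase came out 7.0 kcal/mol too high.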